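What does the barrier of this cycloaddition do when the tert-butyl group on the alkene is replaced by a methoxymethyl group?

Start with the drawing, before any energy. The reaction of the tert-butyl member is `[CH2:3]=[NH+:7][CH2-:9].CC(C)(C)[CH:1]=[CH2:6]>>CC(C)(C)[C@@H:1]1[CH2:9][NH:7][CH2:3][CH2:6]1`. The dipole `[CH2:3]=[NH+:7][CH2-:9]` bears no group on either end, and it is the same in both members. The alkene partner is `[CH2:6]=[CH:1]C(C)(C)C` in the tert-butyl member and `[CH2:6]=[CH:1]COC` in the methoxymethyl member. Its unsubstituted end is C6 and its substituted end is C1. C3-C6 forms and C9-C1 forms, so a five-membered ring closes.

The varied group stands directly on C1, an atom that takes a new bond. In the tert-butyl member, C1 carries a carbon with three methyl groups. In the methoxymethyl member, C1 carries a methylene carbon, and that carbon holds the ether oxygen with its methyl group.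

The forecaster thought the tert-butyl group would give a little electron density to the double bond. The forecaster expected its three methyl groups to get in the way of the C9 hydrogens at the forming bond. It expected the methoxymethyl group to present one methylene carbon to C1 and to turn its oxygen aside. The forecaster reasoned that the oxygen would pull electron density inductively and that the alkene would then be a slightly better partner. The forecaster concluded that the methoxymethyl member would have the lower barrier, and it guessed a size for the gap.

Barriers are counted from the separated molecules; unless something else is named they are given in electronic energy, in the gas phase, at ωB97M-V/def2-TZVP//B3LYP-D3(BJ)/def2-SVP. The blind forecast that the methoxymethyl member would have the lower barrier holds: the barrier in electronic energy above the separated molecules at ωB97M-V/def2-TZVP//B3LYP-D3(BJ)/def2-SVP in the gas phase for the methoxymethyl member, -0.3 kcal/mol, is lower than that for the tert-butyl member, 2.4 kcal/mol. As for the size, the blind forecast of 1.8 kcal/mol for the gap by which the methoxymethyl member would lie below the other, both barriers taken in electronic energy above the separated molecules at ωB97M-V/def2-TZVP//B3LYP-D3(BJ)/def2-SVP in the gas phase, came out 0.9 kcal/mol too small, which counts as a hit. With the two members set side by side, the barrier in electronic energy above the separated molecules at ωB97M-V/def2-TZVP//B3LYP-D3(BJ)/def2-SVP in the gas phase of the methoxymethyl member lies 2.7 kcal/mol below that of the tert-butyl member.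

Now look inside each transition state, one new bond at a time. By bond order is meant the Wiberg bond order in the IAO basis, by charge the IAO charge, at B3LYP-D3(BJ)/def2-SVP. The bond to take up next is C9-C1, at the carbon that holds the varied group. C9-C1 has made 24% of its change in bond order at the transition state of the tert-butyl member, and C9-C1 has made 19% of its change in bond order at the transition state of the methoxymethyl member. The other new bond is C3-C6, at the unsubstituted end of the alkene. Here the share of its change in bond order that C3-C6 has made at the transition state of the methoxymethyl member, 20%, is smaller than that at the transition state of the tert-butyl member, 26%.

Each member can then be read on its own. C3-C6 and C9-C1 are about equally far along at the transition state of the tert-butyl member, and at the transition state of the methoxymethyl member, C3-C6 and C9-C1 are about equally far along. On the position along the path, the transition state is early in both members. For the four carbons of the new bonds, the two members are about the same in the charge on C3, the charge on C9, the charge on C6 and the charge on C1, all at the transition state.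

The step ends at `CC(C)(C)[C@H]1CCNC1` and `COC[C@H]1CCNC1`. Comparing those two end points, the reaction energy in electronic energy between the separate, relaxed molecules of the two sides at ωB97M-V/def2-TZVP//B3LYP-D3(BJ)/def2-SVP in the gas phase for the tert-butyl member, -72.1 kcal/mol, is higher than that for the methoxymethyl member, -73.9 kcal/mol. A second pair of barriers closes the comparison: the barrier in electronic energy above the separated molecules at B3LYP-D3(BJ)/def2-SVP in the gas phase for the tert-butyl member, 0.0 kcal/mol, is higher than that for the methoxymethyl member, -2.6 kcal/mol.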